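Student: Which bonds have to be made and broken in `[H]/[N:1]=[C:9](\C(N)=O)[CH:7](N)[NH2:8]>>NC(=O)[C:9]1([NH2:8])[NH:1][CH:7]1N`?

Tutor: Two carbon-nitrogen bonds form, a carbon-nitrogen bond breaks and a carbon-nitrogen double bond becomes a single bond: this pattern the step shares with the other members of its class, steps that start from one molecule, all from a public data set, all recomputed at one level. Membership goes by the changing bonds and by which of them share an atom, not by what else the molecule bears; the largest member has 10 non-hydrogen atoms. By label, the bonds to make are C9-N8 and C7-N1, the bond to break is C7-N8, and C9-N1 drops to a single bond. Now look at the reactant, a single open-chain molecule. N1 carries one hydrogen and is double-bonded to C9. C9 has two further neighbours: C7 and the carbonyl carbon of a carboxamide group, which bears an oxygen and an amino group of its own. C7 carries one hydrogen and two amino groups, and one of those groups is N8, with its two hydrogens. Seen from N8, the step exchanges one carbon partner for the neighbouring one. N1 holds on to C9 and gains C7 as a second carbon partner. At the saddle point the reacting atoms form a ring of four atoms. The product has a new three-membered ring made of C9, N1 and C7. In it C9 bears N8 as an amino group beside the carboxamide group, N1 bears one hydrogen, and C7 bears one hydrogen and the unlabelled amino group.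

In this class one molecule passes through the saddle point; level, geometries and harmonic frequencies: B3LYP-D3(BJ)/def2-SVP, gas phase; both barriers count from the minimum at the reactant end of the path. No vibration is ever at rest; what all of them keep at absolute zero is the zero-point energy, and its change enters the barrier. A correction of -2.9 kcal/mol leads from this step's barrier of 50.0 kcal/mol in electronic energy to 47.1 kcal/mol with zero-point energy. Over 97 counted steps of the class: a median correction of -1.9 kcal/mol, -3.4 kcal/mol to -1.0 kcal/mol for four in five; this step's correction lies inside that range. On a further step of the class take 1.9 kcal/mol off the electronic barrier and keep a margin of 1.5 kcal/mol: that held in at least four of five counted steps. Applied here the rule yields 48.1 kcal/mol, the calculation 47.1 kcal/mol; that leaves 1.0 kcal/mol, which is inside the margin.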